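In the reaction `CC(=O)[CH:2]=[N+:4]=[N-:6].CS[C:7](C)=[CH2:3]>>CS[C@@:7]1(C)[C@@H:2](C(C)=O)[N:4]=[N:6][CH2:3]1`, the diazo carbon C2 bears one hydrogen and an acetyl group, so a carbonyl carbon stands directly next to C2. The diazo unit runs from C2 through N4 to the terminal N6, with the formal positive charge drawn on N4 and the formal negative charge on N6. The partner is an alkene with two distinct ends: C7 carries a methyl group and a methylthio group, attached through sulfur, while C3 is a methylene end. All substituents of the alkene thus stand on C7, and C3 carries hydrogens alone. Which atoms meet can be read from the product side of the arrow. There C2 is joined to C7 and N6 is joined to C3, so the carbon with the acetyl group is bonded to the carbon with sulfur, and the methylene end is bonded to the terminal nitrogen. Each new bond thus runs from an end of the diazo unit to an end of the alkene. The product holds a ring of five atoms, C2, N4, N6, C3 and C7, and neither nitrogen is drawn with a formal charge. In that ring N4 and N6 are joined by a double bond, as they are in the diazo unit as drawn. C2 and C7 are both stereocentres as drawn: C2 holds hydrogen, the acetyl group, N4 and C7, and C7 holds methyl, methylthio, C2 and C3. In the transition state the acetyl carbonyl group is s-cis to the reacting C2-N4 double bond, and at this saddle point the reacting atoms form a ring of five atoms. What remains is the height of the barrier to this ring closure. No structure was relaxed in a solvent: each number there rests on single points at the gas-phase geometries and is set against the gas phase; energies are electronic, at B3LYP-D3(BJ)/def2-SVP, the barrier counted from the complex of the two partners; 0.5 kcal/mol or less counts as about the same. The calculation finds for this ring closure a barrier of 28.4 kcal/mol in the gas phase. The conductor-like model lowers the barrier by 0.7 kcal/mol in acetonitrile and lowers it by 0.3 kcal/mol in toluene: the second counts as about the same as in the gas phase. SMD lowers the barrier by 1.2 kcal/mol in acetonitrile and lowers it by 0.5 kcal/mol in toluene: the second counts as about the same as in the gas phase. The conductor-like model and SMD lie within 0.5 kcal/mol of each other in the barrier, for each solvent. Charges are IAO charges. The labelled atoms are the diazo carbon C2, the diazo nitrogens N4 and N6, and the alkene carbons C7 and C3: the new bonds C2-C7 and N6-C3 form, C2-N4 drops to a single bond, and C7-C3 drops to a single bond. Signs aside, the labelled atoms bear 0.30 e less charge at the transition state than at the reactant end of the path. In every 100 steps computed alike whose labelled atoms bear over 0.10 e less charge, signs aside, at the transition state, acetonitrile in the conductor-like model lowers the barrier in 31, raises it in 33 and leaves it about the same in 36: this step belongs to the 31 with the lower barrier; in SMD acetonitrile lowers this step's barrier.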